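The reactant `[CH3:2][C:8](N)([NH2:5])C[C:7](N)=[O:3]` carries two functional ends joined by one methylene group. At one end stands C8, a saturated carbon that bears the methyl carbon C2, the nitrogen N5 with its hydrogen H5, and a further amino group. At the other end stands C7, the carbon of a primary amide, doubly bonded to the oxygen O3. In the product `[H]/[N:5]=[C:8](\N)C[C:7]([CH3:2])(N)[OH:3]` the methyl group sits on C7 and the former H5 sits on O3. Four bonds are therefore made or unmade as drawn. C8-C2 breaks and C2-C7 forms, which moves the methyl group across the methylene bridge. N5-H5 breaks and O3-H5 forms, which moves the hydrogen from nitrogen to oxygen. Alongside these, C8-N5 rises to a double bond and C7-O3 drops to a single bond. The reacting atoms form a ring of six atoms at the transition state.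

From the structures alone, the forecaster reasoned that the two nitrogen atoms on C8 could carry the positive character left when the methyl group departs with its bonding pair. It reasoned that the bond from the methyl carbon to C8 should loosen before the bond to C7 is made. The transition state was expected to come late, with the methyl group largely detached and the new bond still long. The oxygen was expected to become basic only once the methyl carbon had bound to C7, so the hydrogen transfer should trail the carbon shift and give the path two stages through a single saddle point. The forecaster judged the carbon shift itself to be the costly part, since the methyl carbon would have to bridge C8 and C7 across the methylene group with poor overlap, and it expected a very costly step.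

Two conventions come before the numbers. For the energies, the level is B3LYP-D3(BJ)/def2-SVP in the gas phase and the energies are given in electronic energy, unless something else is named; a barrier is counted from the minimum at the reactant end of the path. For the electronic descriptors, the charges are IAO charges and the bond orders are of Wiberg's kind, in the IAO basis.

The path is followed from the reactant end, and the thing to look at near its start is where the methyl carbon stands between its two partners and how close H5 is to O3: at 3% of the stretch of the path in which the bonds change the electronic energy at B3LYP-D3(BJ)/def2-SVP in the gas phase is 30.3 kcal/mol above the minimum at the reactant end of the path, with C2-C7 at 2.60 Å (bond order 0.01), O3-H5 at 1.89 Å (0.05), C8-C2 at 1.90 Å (0.82), N5-H5 at 1.02 Å (0.86).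

The next place to examine is the top of the profile. As to its location, the transition state lies at 54% of the stretch of the path in which the bonds change. The same four bonds are read there, the two carbon-carbon distances against each other and the hydrogen between N5 and O3: at 54% of the stretch of the path in which the bonds change the electronic energy at B3LYP-D3(BJ)/def2-SVP in the gas phase is 64.1 kcal/mol above the minimum at the reactant end of the path, with C2-C7 at 2.22 Å (bond order 0.36), O3-H5 at 1.64 Å (0.15), C8-C2 at 2.49 Å (0.18), N5-H5 at 1.06 Å (0.74).

Which of the two carbon-carbon bonds changes sooner is a question about the whole path. On the sequence, the blind forecast that C8-C2 would change before C2-C7 along the path holds: along the path C8-C2 changes before C2-C7. The two bonds to the hydrogen are treated as a pair: along the path N5-H5 and O3-H5 change together. Relative to the departing methyl group, along the path N5-H5 lags behind C8-C2.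

How many stages does the profile have? The blind forecast that the path would run in two stages does not hold: the path runs in one stage. Regarding the position of the saddle point, the forecast that the transition state would be late does not hold: judged by how far the bond changes have come, the transition state is early.

What remains is the height of the climb. The path's own profile yields a 64.1 kcal/mol barrier in electronic energy above the minimum at the reactant end of the path at B3LYP-D3(BJ)/def2-SVP in the gas phase. A single-point energy on the same geometries gives a 70.8 kcal/mol barrier in electronic energy above the minimum at the reactant end of the path at ωB97M-V/def2-TZVP//B3LYP-D3(BJ)/def2-SVP in the gas phase. For the height, the blind forecast of 55.0 kcal/mol for the barrier in electronic energy above the minimum at the reactant end of the path at B3LYP-D3(BJ)/def2-SVP in the gas phase lies 9.1 kcal/mol under the calculated value.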